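At the reactant end of the path the molecule is `CC(=O)c1ccc[n:1][c:8]1[N:9]=[N+:4]=[N-:6]`, a pyridine ring that bears two groups on adjacent carbons. The ring nitrogen is N1. The carbon next to it, C8, carries an azide chain of three nitrogens: N9 is bonded to C8, N4 stands in the middle with a formal positive charge, and N6 is the terminal atom with a formal negative charge. The ring carbon on the other side of C8 carries an acetyl group. N1 and N6 share no bond at this end; they are linked through C8, N9 and N4. C8 is bonded to both N1 and N9, so a bond between N1 and N6 closes a ring.

In labelled form the step is `CC(=O)c1ccc[n:1][c:8]1[N:9]=[N+:4]=[N-:6]>>CC(=O)c1ccc[n:1]2[c:8]1[n:9][n:4][n:6]2`. As drawn, from left to right, this step is an azide-tetrazole ring closure. One bond forms, N1-N6, and none breaks in the drawing. The product holds a five-membered ring fused to the six-membered one. The new ring contains all of N1, C8, N9, N4 and N6, and the acetyl group stands outside it. The formal charges on N4 and N6 are gone from the product as drawn. By bond order is meant the Wiberg bond order in the IAO basis, by charge the IAO charge. In the calculation the order of C8-N9 goes up and the order of N4-N6 goes down. Those two changes belong to the same step as the new bond.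

Three things are open at this point. How high is the barrier on the way to N1-N6? Where along the stretch of the path in which the bonds change does the transition state lie? And how do the minima at the two ends compare in energy? This discussion keeps to one molecule and one step, and takes each answer from the calculation in turn.

What follows is electronic energy at B3LYP-D3(BJ)/def2-SVP in the gas phase wherever nothing else is named, with each barrier counted from the minimum at the reactant end of the path. Following the path from the reactant end, the atoms to look at are N1 and N6, the pair that the new bond joins. At 3% of the stretch of the path in which the bonds change the electronic energy at B3LYP-D3(BJ)/def2-SVP in the gas phase is 13.6 kcal/mol above the minimum at the reactant end of the path, with N1-N6 at 2.44 Å (bond order 0.09).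

Attention then passes to the top of the climb. How high is it? The climb comes out as a barrier of 19.0 kcal/mol in electronic energy above the minimum at the reactant end of the path at B3LYP-D3(BJ)/def2-SVP in the gas phase. Beside it stands a barrier of 18.9 kcal/mol in electronic energy above the minimum at the reactant end of the path at ωB97M-V/def2-TZVP//B3LYP-D3(BJ)/def2-SVP in the gas phase. Where does that top lie? The transition state comes at 44% of the stretch of the path in which the bonds change. Judged by how far the bond changes have come, the transition state is early. How many stages does the path show? The path has a single stage. And where does the new bond stand in its own change? N1-N6 reaches half of its change at 60% of the stretch of the path in which the bonds change.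

The next point to look at lies near the close of that stretch, and the pair to watch is still N1 and N6. At 98% of the stretch of the path in which the bonds change the electronic energy at B3LYP-D3(BJ)/def2-SVP in the gas phase is 2.8 kcal/mol above the minimum at the reactant end of the path, with N1-N6 at 1.43 Å (bond order 1.09). At 98% of that stretch the path is not yet at its end: the energy there lies 3.6 kcal/mol above the minimum at the product end of the path. The calculation gives a reaction energy of -0.8 kcal/mol in electronic energy between the minima at the two ends of the path at B3LYP-D3(BJ)/def2-SVP in the gas phase.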